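Groups at the reacting atoms, straight off the drawing of `C/[CH:7]=[CH:9]/O.C[NH:2][CH:8]=O>>C[C@H:7]([C@@H:9](O)[CH:8]=O)[NH:2]C`: C9 carries a hydroxyl group and a hydrogen, C7 a methyl group and a hydrogen, N2 a methyl group and a hydrogen, and C8 a doubly bonded oxygen and a hydrogen. This step is classed by the bonds that change in it: a carbon-carbon bond forms, a carbon-nitrogen bond forms, a carbon-nitrogen bond breaks and a carbon-carbon double bond becomes a single bond; the other members are steps that start from two molecules, taken from a public data set and computed anew, that share this pattern. Membership goes by the changing bonds and by which of them share an atom, not by what else the molecules bear; the largest member has 10 non-hydrogen atoms. One molecule, `C/[CH:7]=[CH:9]/O`, is an enol: C7 and C9 are its two alkene carbons, and the methyl and hydroxyl groups are drawn trans across the double bond. The other, `C[NH:2][CH:8]=O`, is a formamide with one methyl group on nitrogen, and N2 sits directly on the carbonyl carbon C8. Note to self: the bond that breaks is the amide bond N2-C8 itself. Its carbon end goes to the hydroxyl-bearing alkene carbon, giving the new bond C8-C9, and its nitrogen end goes to the methyl-bearing alkene carbon, giving the new bond N2-C7. C9-C7 drops to a single bond. At the saddle point N2, C8, C9 and C7 form a ring of four atoms. In the open-chain product, C9 bears the hydroxyl group and the formyl group, C7 bears the methylamino group and the methyl group, and both carbons are drawn as stereocentres. Geometries from B3LYP-D3(BJ)/def2-SVP; on them electronic energies in the gas phase, barriers from the separated molecules. Between B3LYP/def2-SVP and B3LYP-D3(BJ)/def2-SVP this step's barrier moves by -6.9 kcal/mol: from 55.2 kcal/mol to 48.3 kcal/mol. Its class, 217 steps computed alike, has a median of -7.1 kcal/mol for that change, with eight of ten from -9.3 kcal/mol to -5.9 kcal/mol: this step lies inside that span. For a next step of this class computed alike, add the class's median to its barrier at B3LYP/def2-SVP and allow 2.2 kcal/mol either way for the barrier at B3LYP-D3(BJ)/def2-SVP: it held in eight of ten or more of these steps. With nothing added this step's barriers at B3LYP/def2-SVP and at B3LYP-D3(BJ)/def2-SVP lie 6.9 kcal/mol apart; once the median is added the distance is 0.2 kcal/mol (the sum: 48.1 kcal/mol): within the allowance. This step belongs to the 217 steps counted.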